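Across `CC(C)O[CH2:6][CH2:9][O:4][CH:1]=[O:7]>>CC(C)O[CH:6]=[CH2:9].[O:4]=[CH:1][OH:7]`, H6-O7 forms. H6-C6 breaks, and C9-O4 breaks. The step drawn here, read from left to right, is an ester pyrolysis (syn elimination of an acid from a carboxylic or carbonic ester). The reactant `CC(C)O[CH2:6][CH2:9][O:4][CH:1]=[O:7]` is a formate ester whose alcohol part is a two-carbon chain with an isopropyl ether oxygen at its other end. The product side holds isopropyl vinyl ether, `[CH2:9]=[CH:6]OC(C)C`, and formic acid, `[O:4]=[CH:1][OH:7]`. H6 passes from C6 to O7, the carbonyl oxygen of the ester, and O4 leaves C9 while remaining on C1. C6-C9 rises to a double bond. O4-C1 also rises to a double bond, and C1-O7 drops to a single bond, which makes O4 the carbonyl oxygen of the acid and O7 its hydroxyl oxygen. Besides H6, C6 carries a second hydrogen and the ether oxygen of the isopropyl group. C9 carries two hydrogens, and C1 carries one. Each reaction energy is taken between the separate, relaxed molecules of the two sides; both levels are run on one set of geometries, from B3LYP-D3(BJ)/def2-SVP; electronic energies in the gas phase are used throughout. This step's reaction energy is 15.6 kcal/mol at B3LYP-D3(BJ)/def2-SVP and 12.6 kcal/mol at ωB97M-V/def2-TZVP; the shift is -3.0 kcal/mol. Among the 220 steps counted for this class, the same change of level shifts the reaction energy by -2.0 kcal/mol in the median, by -3.3 kcal/mol to -0.9 kcal/mol in eight of ten; this step, one of those counted, lies inside that span. Given a further step of the class, the reaction energy at ωB97M-V/def2-TZVP is estimated as the one at B3LYP-D3(BJ)/def2-SVP less 2.0 kcal/mol; 1.3 kcal/mol is the margin (how far that span reaches from its median); what the margin covers is the shift's spread among the counted steps, not the error of either level. This step by the rule: 15.6 kcal/mol less 2.0 kcal/mol comes to 13.6 kcal/mol, where ωB97M-V/def2-TZVP gives 12.6 kcal/mol, a gap of 1.0 kcal/mol, inside the margin.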